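The step as drawn: `CC[S:3][O:6][CH2:2][C:8]#[CH:4]>>CC[S@@:3]([CH:4]=[C:8]=[CH2:2])=[O:6]`. An ethyl group sits on sulfur S3, and the only other neighbour of S3 is oxygen O6. O6 carries the methylene carbon C2, and C2 stands on C8, the inner carbon of a terminal alkyne whose outer carbon, C4, bears a single hydrogen. The reactant is an open chain with a sulfur-oxygen single bond in its middle and the triple bond at one end. The reacting atoms S3, O6, C2, C8 and C4 make up a ring of five atoms at the transition state. Across that ring, the new bond C4-S3 forms between sulfur and the alkyne end, and C2-O6 breaks in the same step. C8-C2 rises to a double bond, O6-S3 rises to a double bond, and C4-C8 goes from triple to double. What is new in the product is a sulfoxide sulfur carrying an allene, whose methylene end is C2.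

We have computed 38 reactions of this reaction's class ourselves and counted them into a card (the numbers of one class's reactions, counted together); as drawn, each of them is a [2,3]-sigmatropic rearrangement of a propargylic sulfenate to an allenyl sulfoxide; they all start from a prop-2-ynyl sulfenate whose sulfur stands on a CH2 group. Energies are electronic energies at ωB97M-V/def2-TZVP//B3LYP-D3(BJ)/def2-SVP in the gas phase; a barrier counts from the minimum at the reactant end of the path. The card's barriers: median 23.1 kcal/mol; eight in ten from 22.3 kcal/mol to 24.0 kcal/mol. The card checks itself: one member is left out and estimated by the median of the rest, and so each in turn; the mean miss is 0.5 kcal/mol, and 100% of the members are met within two kcal/mol. Made without this reaction, the estimate is 23.2 kcal/mol. The calculation on this reaction itself puts the barrier at 22.4 kcal/mol. Of the card's barriers eight in ten fill a range, and this one lies at its lower edge, within 0.1 kcal/mol of that end. At 0.8 kcal/mol too high, the estimate's miss is larger than the card's mean error of 0.5 kcal/mol. At the saddle point, C4-S3 spans 2.27 Å to 2.37 Å over the card's middle eight tenths, is estimated at 2.32 Å and calculated at 2.28 Å; C2-O6 spans 1.83 Å to 1.94 Å over the card's middle eight tenths, is estimated at 1.87 Å and calculated at 1.86 Å.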